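Start with the drawing, `[CH2:8]=[N+:9]=[N-:1].C/[CH:5]=[N:6]/c1ccc(Cl)cc1>>C[C@H:5]1[CH2:8][N:9]=[N:1][N:6]1c1ccc(Cl)cc1`, and with the groups on its reacting atoms: two hydrogens on C8, a methyl group and a hydrogen on C5, a para-chlorophenyl ring on N6. The step drawn here, read from left to right, is a 1,3-dipolar cycloaddition of a diazo compound to an imine.

What is each molecule? On the left stands diazomethane, a chain of C8, N9 and N1 with a formal plus charge on N9 and a formal minus charge on N1. Beside it stands an imine: C5 is double-bonded to N6, and the drawing places the methyl group and the aryl ring trans across that double bond. What is on the right? One molecule, a five-membered ring of two carbons and three nitrogens, running C5, C8, N9, N1, N6 and back to C5, with a double bond between N9 and N1 and neither formal charge left. Which bonds are new? C8-C5 forms, and N1-N6 forms: two bonds, and they close the ring. And which are gone? C8-N9 drops to a single bond, and C5-N6 drops to a single bond. What has become of C5? It carries four different partners, the methyl group, a hydrogen, C8 and N6, and the product is drawn with one configuration at that stereocentre.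

Both levels are run on one set of geometries, from B3LYP-D3(BJ)/def2-SVP; the comparison is of electronic energies in the gas phase; each reaction energy is taken between the separate, relaxed molecules of the two sides. This step's reaction energy reads -26.6 kcal/mol at B3LYP-D3(BJ)/def2-SVP and -27.8 kcal/mol at ωB97M-V/def2-TZVP; that is a shift of -1.2 kcal/mol. For this class (68 counted steps), the median shift is -2.1 kcal/mol and eight of ten fall between -3.3 kcal/mol and -1.1 kcal/mol; this step is among those counted and lies inside that span. Given a further step of the class, take 2.1 kcal/mol off its reaction energy at B3LYP-D3(BJ)/def2-SVP to estimate the one at ωB97M-V/def2-TZVP, allowing 1.2 kcal/mol (how far the span above reaches from its median); that margin is on the change of level alone. Worked on this step, -26.6 kcal/mol less 2.1 kcal/mol makes -28.7 kcal/mol, where ωB97M-V/def2-TZVP gives -27.8 kcal/mol, a gap of 0.9 kcal/mol, inside the margin.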